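A: Start from the drawing, `CC(=O)O/[CH:5]=[CH:7]/COC/[CH:6]=[CH:9]/[CH:3]=[CH2:2]`. C5 carries the acetoxy oxygen. C7 and C6 each carry a methylene of the ether chain, and that chain of three atoms joins them. C2 is the free methylene end of the diene C2, C3, C9, C6.

B: Which bonds have to change?

A: C2-C5 forms and C6-C7 forms. C3-C9 rises to a double bond, while C2-C3, C9-C6 and C5-C7 each drop to a single bond. The result is `CC(=O)O[C@H]1CC=C[C@@H]2COC[C@@H]21`, a cyclohexene fused to an oxygen-containing five-membered ring. The shape of the transition state is cis.

B: What would one expect from the structures alone?

A: The forecaster judged the electronic match of the two pi systems to be weak. It reasoned that the diene bears only an alkyl group, and that the acetoxy group would make the alkene electron-rich. The forecaster thought the tether would help mainly by keeping the partners close, and that it should also twist the diene at some cost. The barrier was therefore expected to be that of an unactivated cycloaddition. For the reaction energy, the forecaster reasoned that turning two pi bonds into two sigma bonds should release much energy. It thought that the fused framework and the lost conjugation of diene and enol ester would take some of that back.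

B: Fix the convention before any number.

A: Agreed: unless something else is named, an energy here is an electronic energy at ωB97M-V/def2-TZVP on geometries from B3LYP-D3(BJ)/def2-SVP in the gas phase, and a barrier is counted from the reactant at its lowest located minimum. At the saddle point the calculation finds a barrier of 28.4 kcal/mol in electronic energy above the reactant at its lowest located minimum at ωB97M-V/def2-TZVP//B3LYP-D3(BJ)/def2-SVP in the gas phase.

B: And the forecast?

A: On the height of the climb, the blind forecast of 25.0 kcal/mol for the barrier in electronic energy above the reactant at its lowest located minimum at ωB97M-V/def2-TZVP//B3LYP-D3(BJ)/def2-SVP in the gas phase lies 3.4 kcal/mol under the calculated value. The blind forecast of -38.0 kcal/mol for the reaction energy in electronic energy between the separate, relaxed molecules of the two sides at ωB97M-V/def2-TZVP//B3LYP-D3(BJ)/def2-SVP in the gas phase lies 4.2 kcal/mol over the calculated value.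

B: Now change the kind of energy, one step at a time.

A: With the vibrational ground level included, going from electronic energy to electronic energy with zero-point energy at B3LYP-D3(BJ)/def2-SVP in the gas phase moves the barrier, counted from the reactant at its lowest located minimum, by 0.7 kcal/mol, which counts as about the same. The enthalpy of activation is the enthalpy of the saddle point minus that of the reactant, thermal terms included. Here going from electronic energy to enthalpy at B3LYP-D3(BJ)/def2-SVP in the gas phase moves the barrier, counted from the reactant at its lowest located minimum, by 0.6 kcal/mol, which counts as about the same.

B: Then the free energy.

A: The harmonic treatment yields a barrier of 32.2 kcal/mol in free energy (harmonic, 1 atm) above the reactant at its lowest located minimum at ωB97M-V/def2-TZVP//B3LYP-D3(BJ)/def2-SVP in the gas phase. Treating the low modes after Grimme leaves a barrier of 31.2 kcal/mol in free energy (low modes after Grimme, 1 atm) above the reactant at its lowest located minimum at ωB97M-V/def2-TZVP//B3LYP-D3(BJ)/def2-SVP in the gas phase.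

B: Does the standard state matter for one molecule turning into one molecule?

A: At the other standard state the computed value is a barrier of 32.2 kcal/mol in free energy (harmonic, 1 M) above the reactant at its lowest located minimum at ωB97M-V/def2-TZVP//B3LYP-D3(BJ)/def2-SVP in the gas phase.

B: What about the starting point of the count?

A: The path itself ends at a reactant minimum of its own, and from there one has a barrier of 25.6 kcal/mol in electronic energy above the minimum at the reactant end of the path at ωB97M-V/def2-TZVP//B3LYP-D3(BJ)/def2-SVP in the gas phase.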